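The nitrile imine `C[C:1]#[N+:3][N-:8]/[C:4](C)=[C:5](/Cl)[CH3:7]` carries a methyl group on C1, the nitrile carbon, which is triply bonded to N3. N3 is linked to N8, and N8 to the vinyl carbon C4, which also bears a methyl group. The double-bond partner of C4, C5, holds a chlorine atom and the methyl carbon C7, and one hydrogen of that methyl group is named H7. The step as drawn is `C[C:1]#[N+:3][N-:8]/[C:4](C)=[C:5](/Cl)[CH3:7]>>C/[CH:1]=[N:3]/[N:8]=[C:4](/C)[C:5](Cl)=[CH2:7]`. As drawn, from left to right, this step is a [1,6] shift of hydrogen from a methyl group, cis to the dipole on the far carbon of the vinyl group, to the nitrile carbon of an N-vinyl nitrile imine, giving an azine. This shift is one of two rival steps of this nitrile imine, and this calculation does not show it to beat the other, ring closure to a 4H-pyrazole.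

The drawn structures require H7-C1 to form and H7-C7 to break. C7-C5 rises to a double bond, C4-N8 rises to a double bond, C5-C4 drops to a single bond, and the triple bond N3-C1 becomes a double bond. Where does H7 stand between C7 and C1 at the saddle point, and does either bond run ahead of the other? What happens meanwhile to the bonds of the chain? What charge does H7 carry on its way?

H7 begins with H7-C7 measuring 1.10 Å at the reactant end of the path and arrives with H7-C1 measuring 1.10 Å at the product end of the path. The saddle point has H7-C1 at 1.38 Å and H7-C7 at 1.34 Å at the transition state, and it shows a single imaginary frequency of 1259i cm-1. By bond order is meant the Wiberg bond order in the IAO basis, by charge the IAO charge, at B3LYP-D3(BJ)/def2-SVP. H7-C1 has made 46% of its change in bond order at the transition state, and H7-C7 has made 48% of its change in bond order. H7-C7 and H7-C1 are about equally far along at the transition state, with a synchronicity of 0.98 at the transition state. The saddle point is central, and the path runs in one stage.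

In the chain, the structure has C7-C5 with a bond order of 1.29 at the transition state and C4-N8 with a bond order of 1.30. Beside these stand C5-C4 with a bond order of 1.44, N3-C1 with a bond order of 1.97 and N3-N8 with a bond order of 1.37. The migrating atom has a charge of 0.14 e on H7 at the reactant end of the path and a charge of 0.12 e on H7 at the transition state.

How high is the barrier, and where does the step end? Unless something else is named, barriers are counted from the minimum at the reactant end of the path and given in electronic energy, in the gas phase, at ωB97M-V/def2-TZVP//B3LYP-D3(BJ)/def2-SVP. The calculation gives a 22.5 kcal/mol barrier at ωB97M-V/def2-TZVP//B3LYP-D3(BJ)/def2-SVP in the gas phase, in electronic energy, above the minimum at the reactant end of the path. The step ends with a -26.7 kcal/mol reaction energy at ωB97M-V/def2-TZVP//B3LYP-D3(BJ)/def2-SVP in the gas phase, in electronic energy, between the minima at the two ends of the path.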